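`O=[C:6]([CH:3]=[N+:4]=[N-:1])[CH2:2]F`

Two bonds have to break, C3-N4 and C2-C6, and one new bond, C2-C3, has to form. The starting molecule is `[N-]=[N+]=CC(=O)CF`, with labels `O=[C:6]([CH:3]=[N+:4]=[N-:1])[CH2:2]F`. In it the carbonyl carbon C6 carries the fluoromethyl carbon C2 on one side and the diazo carbon C3 on the other, and C3 holds the chain N4, N1.

What leaves, and what stays? N4 and N1 depart as `N#N`, and N1-N4 rises to a triple bond. The carbon skeleton is left as `O=[C:6]=[CH:3][CH2:2]F`, in which C2 is attached to C3, and C6-C3 rises to a double bond. All of this is written as a single reaction step: `O=[C:6]([CH:3]=[N+:4]=[N-:1])[CH2:2]F>>[N:1]#[N:4].O=[C:6]=[CH:3][CH2:2]F`.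

Where do the geometries come from? The saddle point and the minima on both sides were optimised at B3LYP-D3(BJ)/def2-SVP, and every other level named below is a single point on those structures. For the energies one convention applies throughout: the level is B3LYP-D3(BJ)/def2-SVP in the gas phase and the energies are given in electronic energy, unless something else is named; a barrier is counted from the reactant at its lowest located minimum.

How high is the climb to the saddle point, and what number does each of the three levels attach to it? For this migration with departure of N4 and N1, with the saddle point and the minima on both sides kept as optimised at B3LYP-D3(BJ)/def2-SVP, the barrier in electronic energy above the reactant at its lowest located minimum in the gas phase comes to 46.9 kcal/mol at B3LYP-D3(BJ)/def2-SVP, 40.8 kcal/mol at B3LYP-D3(BJ)/def2-TZVP and 51.6 kcal/mol at PBE0-D3(BJ)/def2-SVP.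

What does the step give back once the two products are apart? At the geometry's own level the calculation finds a reaction energy of -24.8 kcal/mol in electronic energy between the separate, relaxed molecules of the two sides at B3LYP-D3(BJ)/def2-SVP in the gas phase. With the other basis set the result is a reaction energy of -31.8 kcal/mol in electronic energy between the separate, relaxed molecules of the two sides at B3LYP-D3(BJ)/def2-TZVP//B3LYP-D3(BJ)/def2-SVP in the gas phase. The third level yields a reaction energy of -21.7 kcal/mol in electronic energy between the separate, relaxed molecules of the two sides at PBE0-D3(BJ)/def2-SVP//B3LYP-D3(BJ)/def2-SVP in the gas phase.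

How far does each of the other two barriers stand from that of the geometry's own level? Taking the basis set to begin with, in electronic energy in the gas phase, the change from B3LYP-D3(BJ)/def2-SVP to B3LYP-D3(BJ)/def2-TZVP//B3LYP-D3(BJ)/def2-SVP lowers the barrier, counted from the reactant at its lowest located minimum, by 6.1 kcal/mol. For the remaining level, in electronic energy in the gas phase, the change from B3LYP-D3(BJ)/def2-SVP to PBE0-D3(BJ)/def2-SVP//B3LYP-D3(BJ)/def2-SVP raises the barrier, counted from the reactant at its lowest located minimum, by 4.7 kcal/mol.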